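What can be read off the drawing before any number? In `C/[N:4]=[N+:9](\C)[N-:1]c1cc(F)cc(F)c1` the atom N1 carries a formal negative charge and a 3,5-difluorophenyl group, N9 carries a formal positive charge and a methyl group, and N4 carries a methyl group. The partner, `[CH:7]#[C:5]Cl`, has chlorine on C5 and hydrogen on C7. The reaction as drawn is `C/[N:4]=[N+:9](\C)[N-:1]c1cc(F)cc(F)c1.Cl[C:5]#[CH:7]>>C[N:4]1[N:9](C)[N:1](c2cc(F)cc(F)c2)[CH:7]=[C:5]1Cl`. Two bonds form, N4-C5 and N1-C7, and a ring of five atoms closes. In the second member, `C/[N:4]=[N+:9](\C)[N-:1]C(=O)C(F)(F)F`, a trifluoroacetyl group stands on N1 in place of the aryl ring. The one change sits on an atom that gains a bond.

What should that change do to the barrier? The forecaster reasoned that the filled orbital of the dipole would push into the empty orbital of the triple bond, and that a better donor at N1 would mean a lower barrier. The forecaster judged that the 3,5-difluorophenyl group would leave the lone pair on N1 largely available. The forecaster reasoned that the trifluoroacetyl group would draw the charge on N1 into the carbonyl and blunt the nucleophilicity of that atom. The forecaster expected the 3,5-difluorophenyl member to have the lower barrier, and it guessed at the gap between the two.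

Unless something else is named, an energy here is an electronic energy at ωB97M-V/def2-TZVP on geometries from B3LYP-D3(BJ)/def2-SVP in the gas phase, and a barrier is counted from the separated molecules. The blind forecast that the 3,5-difluorophenyl member would have the lower barrier does not hold: the barrier in electronic energy above the separated molecules at ωB97M-V/def2-TZVP//B3LYP-D3(BJ)/def2-SVP in the gas phase for the 3,5-difluorophenyl member, 15.3 kcal/mol, is higher than that for the trifluoroacetyl member, 12.5 kcal/mol. On the size of the gap, the blind forecast of 4.0 kcal/mol for the gap by which the 3,5-difluorophenyl member would lie below the other, both barriers taken in electronic energy above the separated molecules at ωB97M-V/def2-TZVP//B3LYP-D3(BJ)/def2-SVP in the gas phase, came out 6.8 kcal/mol too large. Computed as one difference, the barrier in electronic energy above the separated molecules at ωB97M-V/def2-TZVP//B3LYP-D3(BJ)/def2-SVP in the gas phase of the 3,5-difluorophenyl member lies 2.8 kcal/mol above that of the trifluoroacetyl member.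

What has to be known next is how far each new bond has come at each transition state. By bond order is meant the Wiberg bond order in the IAO basis, by charge the IAO charge, at B3LYP-D3(BJ)/def2-SVP. The group stands on N1. The bonds to ask about are N1-C7 and N4-C5. At the transition state of the trifluoroacetyl member, N1-C7 and N4-C5 are about equally far along, and N4-C5 and N1-C7 are about equally far along at the transition state of the 3,5-difluorophenyl member. Side by side, the two members are about the same in the share of its change in bond order that N4-C5 has made, the share of its change in bond order that N1-C7 has made, the charge on N1 and the charge on C5, all at the transition state. The transition state is early in both members.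

What of the charge on N4? The optimised structures show N4 with a charge of -0.19 e at the transition state of the trifluoroacetyl member and N4 with a charge of -0.21 e at the transition state of the 3,5-difluorophenyl member. Where does the step end? The calculation finds that the reaction energy in electronic energy between the separate, relaxed molecules of the two sides at ωB97M-V/def2-TZVP//B3LYP-D3(BJ)/def2-SVP in the gas phase for the 3,5-difluorophenyl member, -63.0 kcal/mol, is higher than that for the trifluoroacetyl member, -66.9 kcal/mol. How far does the difference in barrier hang on the level? As computed, the barrier in electronic energy above the separated molecules at B3LYP-D3(BJ)/def2-SVP in the gas phase for the trifluoroacetyl member, 6.3 kcal/mol, is lower than that for the 3,5-difluorophenyl member, 11.5 kcal/mol.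

One reacting atom remains: C7, which gains the bond to N1. In the calculation, the charge on C7 at the transition state of the trifluoroacetyl member, -0.19 e, is more positive than that at the transition state of the 3,5-difluorophenyl member, -0.23 e. Does the charge on C7 at the transition state go along with the barrier?

In this pair the lower barrier in electronic energy above the separated molecules at ωB97M-V/def2-TZVP//B3LYP-D3(BJ)/def2-SVP in the gas phase goes with the less negative charge on C7 at the transition state.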